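`[H]/[N:3]=[C:5]([O:6]C)/[C:7](O)=[CH:2]/N`

A: Start with the bonds. C2-O6 forms and C5-O6 breaks, so the methoxy group leaves C5 and arrives at C2. The whole step is `[H]/[N:3]=[C:5]([O:6]C)/[C:7](O)=[CH:2]/N>>C[O:6][CH:2](N)[C:7](O)=[C:5]=[NH:3]`.

B: And the atoms in between? C7 links C5 and C2.

A: Yes. In the reactant `[H]/[N:3]=[C:5]([O:6]C)/[C:7](O)=[CH:2]/N` the methoxy oxygen O6 is bonded to C5, C5 to C7, and C7 to C2. As drawn, C7-C2 drops to a single bond and C5-C7 rises to a double bond. N3 keeps its hydrogen and stays on C5, which in the product `C[O:6][CH:2](N)[C:7](O)=[C:5]=[NH:3]` carries two double bonds in a row.

B: What does the saddle point look like, then?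

A: At the saddle point the reacting atoms form a ring of four atoms: O6, C5, C7 and C2.

B: How high is the climb, and from where do you count it?

A: The convention comes before any energy: barriers are counted from the minimum at the reactant end of the path; unless something else is named they are given in electronic energy, in the gas phase, at B3LYP-D3(BJ)/def2-SVP. The saddle point and the minima on both sides were optimised there, and every other level is a single point on those structures.

B: Fine. The number at the geometry's own level?

A: The computed path has a barrier of 68.4 kcal/mol in electronic energy above the minimum at the reactant end of the path at B3LYP-D3(BJ)/def2-SVP in the gas phase.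

B: And where does the product end lie?

A: For the two ends the calculation finds a 38.1 kcal/mol reaction energy in electronic energy between the minima at the two ends of the path at B3LYP-D3(BJ)/def2-SVP in the gas phase.

B: Now change one thing at a time. What happens when the dispersion term is taken away?

A: Then the same structures show a barrier of 68.9 kcal/mol in electronic energy above the minimum at the reactant end of the path at B3LYP/def2-SVP//B3LYP-D3(BJ)/def2-SVP in the gas phase. Put as a shift, at B3LYP-D3(BJ)/def2-SVP, in electronic energy, the D3(BJ) dispersion term moves the barrier, counted from the minimum at the reactant end of the path, by 0.5 kcal/mol, which counts as about the same.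

B: The reaction energy there?

A: It comes out as a 38.4 kcal/mol reaction energy in electronic energy between the minima at the two ends of the path at B3LYP/def2-SVP//B3LYP-D3(BJ)/def2-SVP in the gas phase.

B: Next the third level, which differs in basis set as well. How high is the barrier there?

A: The single points yield a barrier of 71.1 kcal/mol in electronic energy above the minimum at the reactant end of the path at ωB97M-V/def2-TZVP//B3LYP-D3(BJ)/def2-SVP in the gas phase.

B: And the two ends of the path?

A: Between them lies a 35.5 kcal/mol reaction energy in electronic energy between the minima at the two ends of the path at ωB97M-V/def2-TZVP//B3LYP-D3(BJ)/def2-SVP in the gas phase.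

B: How does that barrier stand against the one we began with?

A: As a shift, set against B3LYP-D3(BJ)/def2-SVP, ωB97M-V/def2-TZVP//B3LYP-D3(BJ)/def2-SVP raises the barrier, counted from the minimum at the reactant end of the path, by 2.7 kcal/mol, both in electronic energy in the gas phase.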